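Which bonds have to be made and broken in `[CH3:6][OH:4].C/[N:5]=[CH:8]/c1cccc(C#N)c1>>[CH2:6]=[O:4].C[NH:5][CH2:8]c1cccc(C#N)c1`? H6-C8 forms, H4-N5 forms, H6-C6 breaks and O4-H4 breaks. As drawn, from left to right, this step is an uncatalysed transfer of two hydrogens from an alcohol to an imine.

What are you looking at on the left of the arrow? The alcohol is methanol, `[CH3:6][OH:4]`, and the imine is `C/N=C/c1cccc(C#N)c1`. Take the alcohol. Its carbon, C6, carries H6 and two further hydrogens, and its oxygen, O4, carries H4. What else sits on C6? Nothing but those hydrogens and O4: you find no carbon group there at all.

Now take the imine. N5 is joined to C8 by a double bond, and N5 carries a methyl group. C8 carries one hydrogen and a benzene ring. That ring bears a cyano group, meta to the ring position that holds C8. So you have a methyl group on the nitrogen end of the double bond and a substituted benzene ring on its carbon end.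

Watch the two hydrogens. H6 starts on C6 and ends on C8. H4 starts on O4 and ends on N5. The hydrogen on carbon goes to carbon, then, and the hydrogen on oxygen goes to nitrogen.

Once both have gone, what remains of the alcohol? C6 and O4 remain, with two hydrogens on C6. C6-O4 rises to a double bond, and you have formaldehyde, `C=O`.

And what becomes of the imine? C8-N5 drops to a single bond, and you have the secondary amine `C[NH:5][CH2:8]c1cccc(C#N)c1`. In it N5 carries the former H4, the methyl group and C8, while C8 carries the former H6, its original hydrogen and the benzene ring with its cyano group.

Between the two molecules, then, only hydrogens change hands. The methyl group, the benzene ring and the cyano group come through with their own bonds as drawn on both sides of the arrow.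

So how far have the four forming and breaking bonds come at the saddle point, and where does that put this step among its like?

Counted from the complex of the two partners, the energies are electronic, at B3LYP-D3(BJ)/def2-SVP in the gas phase; how far a bond has come is measured by the share made of its change in Wiberg bond order from end to end of the path. The barrier comes to 35.1 kcal/mol, the reaction energy to +7.7 kcal/mol. At the saddle point H6-C8 measures 1.53 Å (bond order 0.34), H4-N5 measures 1.10 Å (bond order 0.67), H6-C6 measures 1.29 Å (bond order 0.57) and O4-H4 measures 1.46 Å (bond order 0.22). The 76 steps of its class, computed alike, have a median of 52% for how far the four forming and breaking bonds have come at the saddle point, and eight of ten lie between 49% and 56%; here it is 56% on the mean: this step lies at the upper edge of that span, within a point of its end. Up to a reaction energy of +3.8 kcal/mol, their median, these steps make up the less uphill half, with saddle points at a median of 50%; the other half at 54%: in this class the bonds have come less far at the saddle points of the less uphill steps; this step is of the more uphill half. Beside two other classes computed alike, from the most downhill on, each with its median reaction energy and the median of how far the bonds have come at its saddle points: an epoxidation of an alkene by a peracid (the Prilezhaev reaction), 177 steps: -53.6 kcal/mol, 27%; a [2,3]-sigmatropic rearrangement of an allylic sulfoxide or selenoxide (the Mislow-Evans type), 96 steps: -10.2 kcal/mol, 45%; this step's class, 76 steps: +3.8 kcal/mol, 52%. Within 4 points of the median of this step's class: there lie eight of ten or more of its steps, and so much a next step of the class has to allow for; less far the less uphill that next step is. At the more reliable ωB97M-V/def2-TZVP the median reaction energy for the [2,3]-sigmatropic rearrangement of an allylic sulfoxide or selenoxide would be about -1 kcal/mol in place of -10.2 kcal/mol. In solution an allylic sulfoxide is as a rule more stable than its sulfenate, so that rearrangement usually runs slightly uphill.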